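Start with what the drawing hands you, the groups on and next to the reacting atoms: `C[N-:7][N+:2]#[C:1]C(F)(F)F.C[CH:5]=[CH2:8]>>C[N:7]1[N:2]=[C:1](C(F)(F)F)[C@@H:5](C)[CH2:8]1`. As drawn, from left to right, this step is a 1,3-dipolar cycloaddition of a nitrile imine to an alkene.

Take the nitrile imine `C[N-:7][N+:2]#[C:1]C(F)(F)F`. What do you see along its chain of three reacting atoms? At one end stands N7, which bears a methyl group and the formal negative charge. In the middle stands N2, with the formal positive charge and a triple bond to C1. At the other end, C1 carries a trifluoromethyl group and no hydrogen. Both ends of the chain therefore carry a substituent.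

Now the alkene `C[CH:5]=[CH2:8]`, which is propene. Which atom bears what? C5 is the inner alkene carbon, with one hydrogen and a methyl group. C8 is the methylene end, with two hydrogens. A double bond joins the two.

Which bonds must change? Two bonds form, C1-C5 and N7-C8. Notice the pairing: the carbon with the trifluoromethyl group meets the carbon with the methyl group, and the nitrogen with the methyl group meets the methylene end. C1-N2 drops from a triple to a double bond. C5-C8 drops to a single bond.

What is new in the product `C[N:7]1[N:2]=[C:1](C(F)(F)F)[C@@H:5](C)[CH2:8]1`? You get a ring of five atoms, N7, N2, C1, C5 and C8, and the formal charges are gone. C1 keeps its trifluoromethyl group and now bears C5, while N7 keeps its methyl group and now bears C8. C5, with its methyl group and one hydrogen, is now a stereocentre.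

Geometries from B3LYP-D3(BJ)/def2-SVP; on them electronic energies in the gas phase, barriers from the separated molecules. 9.2 kcal/mol at B3LYP/def2-SVP, 2.7 kcal/mol at B3LYP-D3(BJ)/def2-SVP: this step's barrier moves by -6.5 kcal/mol between the two. Of its class 173 steps are computed alike: for them that move has a median of -6.6 kcal/mol, and eight of ten lie between -7.9 kcal/mol and -5.7 kcal/mol: this step lies inside that span. A next step of this class computed alike: its barrier at B3LYP/def2-SVP plus the class's median, give or take 1.3 kcal/mol, is what to expect at B3LYP-D3(BJ)/def2-SVP: it held in eight of ten or more of these steps. This step's own sum, 2.6 kcal/mol, misses its barrier at B3LYP-D3(BJ)/def2-SVP by 0.1 kcal/mol: within the allowance.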